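`C=C/[CH:9]=[N+:4](\C)[CH2-:8].CS[C:7]#[CH:1]>>C=C[C@@H:9]1[N:4](C)[CH2:8][CH:1]=[C:7]1SC`

`C=C/[CH:9]=[N+:4](\C)[CH2-:8].CO[C:7]#[CH:1]>>C=C[C@H:9]1[N:4](C)[CH2:8][CH:1]=[C:7]1OC`

The two reactions shown share their class: either one, taken from left to right as drawn, is a 1,3-dipolar cycloaddition of an azomethine ylide to an alkyne.

In the methylthio member and the methoxy member alike, the left-hand side holds two separate molecules, and one of them is the same azomethine ylide: an open chain in which N4 bears a methyl group and a formal positive charge, C9 is double-bonded to N4 and carries a vinyl group, and C8 is a methylene end with a formal negative charge, singly bonded to N4. The other molecule in each case is a terminal alkyne, with C7 triple-bonded to C1 and a hydrogen on C1. The right-hand side of each reaction is one neutral molecule with a five-membered ring of N4, C8, C1, C7 and C9. Two bonds are new there: C9-C7 and C8-C1 form. C9-N4 drops to a single bond, and C7-C1, triple on the left-hand side, is a double bond in the ring. The one group that is changed stands on C7, an atom whose bonds change: on the alkyne carbon on the left-hand side, on the ring carbon between C9 and C1 on the right-hand side. It is a methylthio group in the methylthio member and a methoxy group in the methoxy member.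

Neither the kind of energy nor the level changes: each number is an electronic reaction energy at B3LYP-D3(BJ)/def2-SVP; the same structures, those optimised in the gas phase, are used in both media; lower means more negative or less positive, and a lower member is named only where the two differ by more than 1.0 kcal/mol; either member's reaction energy is a difference between the separate, relaxed molecules of the two sides: right-hand side less left-hand side. In the gas phase the reaction energy of the methylthio member is -80.7 kcal/mol and that of the methoxy member -87.7 kcal/mol: the methoxy member is lower in reaction energy by 7.0 kcal/mol. In a conductor-like polarizable continuum model of acetonitrile the methylthio member shows a reaction energy of -76.4 kcal/mol, the methoxy member one of -82.6 kcal/mol, so that the methoxy member lies 6.2 kcal/mol lower. Subtracting the methylthio member's reaction energy from the methoxy member's gives the energy of a formal exchange: the methoxy member's reaction forwards, the methylthio member's backwards. Putting the conductor-like model of acetonitrile in place of the gas phase shifts the methylthio member's reaction energy by +4.3 kcal/mol and the methoxy member's by +5.1 kcal/mol; the difference between the two changes by 0.8 kcal/mol, from -7.0 kcal/mol to -6.2 kcal/mol. For this class the count runs over 545 pairs, which draw on 374 reactions: a reaction energy shifts by 4.2 kcal/mol in the median, a difference by 0.8 kcal/mol (sizes only); eight in ten differences change by 1.5 kcal/mol at most; for the 468 pairs that can be ranked in the gas phase, the ranking in the conductor-like model of acetonitrile is the same in 444, reversed in none and too close to call in 24; this pair was itself counted. If a further pair from the class is to be judged, take the difference in the conductor-like model of acetonitrile to be its value in the gas phase: within 1.5 kcal/mol of that value eight times out of ten; in 444 of the 468 ranked pairs the lower member stays the same; for a single reaction energy the median shift is 4.2 kcal/mol, two times the difference's 0.8 kcal/mol or more; whether the continuum model is right in itself, these counts do not say. For this pair the rule is off by 0.8 kcal/mol, a miss within the 1.5 kcal/mol that covers eight pairs in ten; the methoxy member stays the lower member, in the gas phase and in the conductor-like model of acetonitrile.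

How often such an estimate holds was counted on some computed cases of the class; for further cases it may hold less often.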